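In the reaction `COC(=O)[C@H]1[C@H](S(C)(=O)=O)[C@H:4]2[CH:7]=[N:1][C@@H:2]1[N:6]=[N:5]2>>COC(=O)[C@H]1[C@H](S(C)(=O)=O)[CH:4]=[CH:7][N:1]=[CH:2]1.[N:5]#[N:6]`, a methyl ester group and a methylsulfonyl group stand on two neighbouring saturated ring carbons, and each of these carbons is bonded to a reacting atom: the ester-bearing carbon to C2, the sulfonyl-bearing carbon to C4. The step drawn here, read from left to right, is a retro-Diels-Alder loss of dinitrogen from the bicyclic adduct of an azine and an alkene.

The left side is one molecule, in which C2 and C4 are the bridgeheads. Three bridges of two atoms each join them. One bridge is C7 and N1, drawn with a double bond between them; another is N5 and N6, also drawn with a double bond; the third is the pair of carbons that carry the ester and sulfonyl groups. C2 is bonded to N1 and N6, and C4 to C7 and N5. C2, C4 and C7 each carry one hydrogen, while N1, N5 and N6 carry no substituent.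

The right side is two molecules. One is dinitrogen, made up of N5 and N6. The other is a single six-membered ring with one nitrogen atom in it. Its ring atoms run from N1 to C2, on to the ester-bearing carbon and the sulfonyl-bearing carbon, then to C4 and C7, and from C7 back to N1.

C4-N5 breaks, and N6-C2 breaks. No pair of atoms unbonded on the left is joined by a new bond on the right. C4-C7 rises to a double bond, and C2-N1 rises to a double bond. N1-C7 drops to a single bond. N5-N6 rises to a triple bond.

Both levels are run on one set of geometries, from B3LYP-D3(BJ)/def2-SVP; electronic energies in the gas phase are used throughout; by reaction energy is meant the difference between the separate, relaxed molecules of the two sides. For this step the calculation gives a reaction energy of -33.2 kcal/mol at B3LYP-D3(BJ)/def2-SVP and of -34.5 kcal/mol at ωB97M-V/def2-TZVP: a shift of -1.3 kcal/mol. Among the 538 steps counted for this class, shifts run from -3.6 kcal/mol to -2.4 kcal/mol in eight cases of ten, with a median of -3.1 kcal/mol; this step, one of those counted, lies over that span. For a further step in this class, take 3.1 kcal/mol off its reaction energy at B3LYP-D3(BJ)/def2-SVP to estimate the one at ωB97M-V/def2-TZVP, with a margin of 0.7 kcal/mol, as far as that span reaches from the median; such a margin covers the move from one level to the other and says nothing of the error left at the second. Worked on this step, -33.2 kcal/mol less 3.1 kcal/mol makes -36.3 kcal/mol; at ωB97M-V/def2-TZVP the calculation gives -34.5 kcal/mol; 1.8 kcal/mol apart, outside the margin.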